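Start with the bonds you have to make and break, and take their atom labels from the reaction as drawn: `F[C:4]1=[CH:9][CH2:10][CH2:7][CH:6]=[CH:2]1.O=C1OC(=O)[CH:1]=[CH:3]1>>F[c:4]1[cH:9][cH:10][cH:7][cH:6][cH:2]1.O=C1OC(=O)[CH2:1][CH2:3]1`. The step drawn here, read from left to right, is a transfer of two hydrogens from a dihydroarene to an alkene, drawn as one step. Which bonds are new on the product side? H10-C3 and H7-C1. Which are gone? H10-C10 and C7-H7. What gives up the hydrogens? On the left you have a six-membered carbon ring, a fluorinated cyclohexadiene, with the fluorine on C4. C10 and C7 are neighbouring ring carbons that carry two hydrogens each, and each gives up one: H10 passes from C10 to C3, H7 from C7 to C1. In this molecule C4-C9 and C6-C2 are the double bonds, and C4 is bonded directly to C2. What takes the hydrogens up? Maleic anhydride, a five-membered ring of four carbons and one oxygen, with a carbonyl group on each side of that oxygen. C1 and C3 are its remaining ring atoms, joined by a double bond, each carrying one hydrogen and each bonded to a carbonyl carbon. On the right, the six-membered ring is the benzene ring of fluorobenzene, and C10-C7 gains double-bond character there. The other product is succinic anhydride: C3-C1 drops to a single bond, and C1 and C3 carry two hydrogens each.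

Reaction energies are differences between the separate, relaxed molecules of the two sides; both levels are run on one set of geometries, from B3LYP-D3(BJ)/def2-SVP; all energies are electronic energies in the gas phase. From M06-2X/def2-TZVP to ωB97M-V/def2-TZVP this step's reaction energy goes from -39.0 kcal/mol to -38.4 kcal/mol; that is a shift of +0.6 kcal/mol. For this class (42 counted steps), shifts run from +0.4 kcal/mol to +0.8 kcal/mol in eight cases of ten, with a median of +0.6 kcal/mol; this step, one of those counted, lies inside that span. For a further step of this class, add 0.6 kcal/mol to the value at M06-2X/def2-TZVP, and the result estimates its reaction energy at ωB97M-V/def2-TZVP, usually to within 0.2 kcal/mol (how far the span above reaches from its median); the margin is on the shift between the two levels alone, not on how accurate either level is. Worked on this step, -39.0 kcal/mol plus 0.6 kcal/mol makes -38.4 kcal/mol: the value at ωB97M-V/def2-TZVP, to the tenth.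

How often such an estimate holds was counted on some computed cases of the class; for further cases it may hold less often.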